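`C=C/C=C/[c:6]1o[cH:7][cH:1][cH:8]1.N#C/[CH:2]=[CH:5]/Cl`

Student: How high is the barrier of this cycloaddition, and how far does the number depend on the level at which it is evaluated?

Tutor: Begin with the ring in which the bonds change. At the saddle point the reacting atoms C6, C8, C1, C7, C2 and C5 form a ring of six atoms, and its shape is endo. Four of these atoms come from the furan `C=C/C=C/[c:6]1o[cH:7][cH:1][cH:8]1`, whose C6 carries the butadienyl chain. The other two come from the alkene `N#C/[CH:2]=[CH:5]/Cl`, where C2 bears the cyano group and C5 bears the chlorine.

Read the product `C=C/C=C/[C@:6]12O[C@H:7]([CH:1]=[CH:8]1)[C@H:2](C#N)[C@H:5]2Cl` against these two molecules. C6-C5 forms and C7-C2 forms, and these are the two new bonds. C6-C8 drops to a single bond, C1-C7 drops to a single bond, and C5-C2 drops to a single bond. C8-C1 rises to a double bond. The oxygen stays joined to C6 and C7 and becomes the bridge of the bicyclic product. The butadienyl chain is drawn unchanged on both sides.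

The saddle point and the minima on both sides were optimised at B3LYP-D3(BJ)/def2-SVP; every other level is a single point on those structures. What does each level give for the barrier? What does each give for the reaction energy? By how much does each barrier differ from that of the geometry's own level?

A convention comes before any energy: unless something else is named, an energy here is an electronic energy at B3LYP-D3(BJ)/def2-SVP in the gas phase, and a barrier is counted from the separated molecules.

As for the barriers, keeping the structures of the saddle point and of the minima on both sides as B3LYP-D3(BJ)/def2-SVP gave them, the barrier in electronic energy above the separated molecules in the gas phase is 21.2 kcal/mol at B3LYP-D3(BJ)/def2-SVP, 24.7 kcal/mol at B3LYP-D3(BJ)/def2-TZVP, 20.1 kcal/mol at M06-2X/6-311+G(d,p), 17.1 kcal/mol at PBE0-D3(BJ)/def2-SVP, 20.0 kcal/mol at PBE0-D3(BJ)/def2-TZVP and 25.5 kcal/mol at ωB97X-D/def2-TZVP.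

Now the reaction energies. The geometry's own level yields a reaction energy in electronic energy between the separate, relaxed molecules of the two sides at B3LYP-D3(BJ)/def2-SVP in the gas phase that comes to -2.3 kcal/mol. With the other basis set comes a reaction energy in electronic energy between the separate, relaxed molecules of the two sides at B3LYP-D3(BJ)/def2-TZVP//B3LYP-D3(BJ)/def2-SVP in the gas phase that comes to 1.9 kcal/mol. Next stands a reaction energy in electronic energy between the separate, relaxed molecules of the two sides at M06-2X/6-311+G(d,p)//B3LYP-D3(BJ)/def2-SVP in the gas phase that comes to -9.2 kcal/mol. Then there is a reaction energy in electronic energy between the separate, relaxed molecules of the two sides at PBE0-D3(BJ)/def2-SVP//B3LYP-D3(BJ)/def2-SVP in the gas phase that comes to -11.0 kcal/mol. Beside it stands a reaction energy in electronic energy between the separate, relaxed molecules of the two sides at PBE0-D3(BJ)/def2-TZVP//B3LYP-D3(BJ)/def2-SVP in the gas phase that comes to -7.8 kcal/mol. The remaining level has a reaction energy in electronic energy between the separate, relaxed molecules of the two sides at ωB97X-D/def2-TZVP//B3LYP-D3(BJ)/def2-SVP in the gas phase that comes to -5.5 kcal/mol.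

Now the shifts of the barrier, in the same order of levels. Set against B3LYP-D3(BJ)/def2-SVP, B3LYP-D3(BJ)/def2-TZVP//B3LYP-D3(BJ)/def2-SVP raises the barrier, counted from the separated molecules, by 3.5 kcal/mol, both in electronic energy in the gas phase. Set against B3LYP-D3(BJ)/def2-SVP, M06-2X/6-311+G(d,p)//B3LYP-D3(BJ)/def2-SVP lowers the barrier, counted from the separated molecules, by 1.1 kcal/mol, both in electronic energy in the gas phase. Set against B3LYP-D3(BJ)/def2-SVP, PBE0-D3(BJ)/def2-SVP//B3LYP-D3(BJ)/def2-SVP lowers the barrier, counted from the separated molecules, by 4.1 kcal/mol, both in electronic energy in the gas phase. Set against B3LYP-D3(BJ)/def2-SVP, PBE0-D3(BJ)/def2-TZVP//B3LYP-D3(BJ)/def2-SVP lowers the barrier, counted from the separated molecules, by 1.2 kcal/mol, both in electronic energy in the gas phase. Set against B3LYP-D3(BJ)/def2-SVP, ωB97X-D/def2-TZVP//B3LYP-D3(BJ)/def2-SVP raises the barrier, counted from the separated molecules, by 4.3 kcal/mol, both in electronic energy in the gas phase.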